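`COC/[N:9]=[C:7](\C)[O:5][C:8](C)=O>>COC[N:9]([C:7](C)=[O:5])[C:8](C)=O`

`C[C:8](=O)[O:5]/[C:7](C)=[N:9]/c1cc(F)cc(F)c1>>C[C:8](=O)[N:9](c1cc(F)cc(F)c1)[C:7](C)=[O:5]`

Each of the two reactions drawn here, read from left to right, is a Mumm rearrangement.

One group is the whole change: N9 carries a methoxymethyl group in the methoxymethyl member and a 3,5-difluorophenyl group in the 3,5-difluorophenyl member. The rest of the two reactants is identical. Each is an isoimide. C7 bears a methyl group, is double-bonded to N9 and single-bonded to O5, and O5 is bonded in turn to C8, the carbonyl carbon of an acetyl group. Note for later: that acetyl group sits on oxygen, and N9 is two bonds away from O5, through C7.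

The group on N9, member by member: in the methoxymethyl member, N9 is bonded to a methylene carbon that carries the methoxy oxygen. In the 3,5-difluorophenyl member, N9 is bonded directly to a benzene ring, with a fluorine at each of the two positions meta to the carbon attached to N9.

Same bond changes in both reactions: N9-C8 forms and O5-C8 breaks, so C8 starts on O5 and ends on N9. C7-O5 rises to a double bond and C7-N9 drops to a single bond. The varied group therefore stands directly on a reacting atom, N9, the one that gains the bond to C8.

Each product is an imide: N9 carries two acetyl groups plus the varied group. One acetyl is built on C7, with O5 now its carbonyl oxygen; the other is built on C8.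

The numbers compared are barriers at B3LYP-D3(BJ)/def2-SVP in the gas phase; both kinds of energy are computed on one set of geometries, optimised at B3LYP-D3(BJ)/def2-SVP, with the harmonic frequencies from there; gaps of 1.0 kcal/mol or less are left uncalled; the zero of both barriers is the reactant at its lowest located minimum; for the free energies every molecule counts as an ideal gas at 1 atm and 298.15 K.

In electronic energy the calculation gives 16.4 kcal/mol for the methoxymethyl member and 17.9 kcal/mol for the 3,5-difluorophenyl member: the methoxymethyl member has the lower barrier, by 1.5 kcal/mol.

The methoxymethyl member comes to a barrier of 17.1 kcal/mol in free energy, the 3,5-difluorophenyl member to one of 18.8 kcal/mol; the methoxymethyl member's is the lower by 1.7 kcal/mol.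

With the change of the kind of energy the methoxymethyl member's barrier moves by +0.7 kcal/mol and the 3,5-difluorophenyl member's by +0.9 kcal/mol; the gap, the 3,5-difluorophenyl member's barrier less the methoxymethyl member's, goes from +1.5 kcal/mol to +1.7 kcal/mol: a move of 0.2 kcal/mol.

Over 141 counted pairs, made of 117 reactions of this class, barriers move by 0.3 kcal/mol in the median, gaps by 0.3 kcal/mol, each taken without its sign; in eight of ten pairs the gap moves by 0.6 kcal/mol at most; 74 of the pairs have a gap that is called in electronic energy: in free energy the order is kept in 69 of these, turned round in none and too close to call in 5; this pair is among those counted.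

When a further pair of the class is taken up, the gap in free energy is estimated as the gap in electronic energy, plus or minus 0.6 kcal/mol in eight cases of ten; a single barrier moves no further here than a gap: 0.3 kcal/mol in the median against 0.3 kcal/mol; these numbers are on the change of the kind of energy alone, not on how true the harmonic treatment is.

This pair's own move of the gap, 0.2 kcal/mol, lies within the 0.6 kcal/mol that covers eight cases of ten; the methoxymethyl member has the lower barrier in electronic energy and in free energy alike: the order holds.

How often such an estimate holds was counted on some computed cases of the class; for further cases it may hold less often.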